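Reaction as drawn, `O[C:7](O)=[CH2:2].C[CH2:6][CH3:4]>>C[CH:6]=[CH2:4].O[CH:7](O)[CH3:2]`: on the left, C7 carries two hydroxyl groups and C2 is a methylene end, while in propane C6 is the central carbon, with a methyl group on it, and C4 is the methyl end next to it. Sorted by what happens to the bonds, this step stands with steps that start from two molecules, from a public data set, recomputed at one level, in which likewise two carbon-hydrogen bonds form, two carbon-hydrogen bonds break, a carbon-carbon single bond becomes a double bond and a carbon-carbon double bond becomes a single bond. In the steps of one class the same bonds change and the same ones share an atom; the members have at most 10 non-hydrogen atoms. One molecule is a two-carbon alkene with both hydroxyl groups on the same alkene carbon; the other is propane, a plain saturated hydrocarbon. The two reacting carbons of propane are neighbours, joined by C6-C4, and each gives up one hydrogen: H6 from the central carbon, H4 from the methyl end. C6-H6 breaks and H6-C7 forms, which puts H6 on the carbon with the hydroxyl groups. C4-H4 breaks and H4-C2 forms, which puts H4 on the methylene end. C7-C2 drops to a single bond, and C6-C4 rises to a double bond. At the saddle point the reacting atoms form a ring of six atoms: the four carbons plus H6 and H4. The products are propene, whose new double bond joins the carbon bearing the methyl group to a methylene end, and a diol in which C7 now bears the former H6 and C2 has become a methyl group. B3LYP-D3(BJ)/def2-SVP for energies, geometries and harmonic frequencies alike, ideal gases at 298.15 K and 1 atm each; in this class two molecules meet at the saddle point, and barriers count from the separated molecules. To the electronic barrier are added the changes in zero-point energy and thermal enthalpy and the entropy term, which is minus the temperature times the change in entropy. In electronic energy the barrier is 51.8 kcal/mol, in free energy 59.7 kcal/mol: this step's correction comes to +7.9 kcal/mol. The entropy term alone comes to +12.4 kcal/mol: at the saddle point two molecules move as one unit, and free motion has turned into vibration. 74 steps counted for the class: a median correction of +8.1 kcal/mol, four in five between +7.2 kcal/mol and +9.0 kcal/mol; this step's correction lies inside that range. With only the electronic barrier of a further step in hand: add 8.1 kcal/mol, keep 0.9 kcal/mol as margin; at least four of five counted steps lay inside. Here: 51.8 kcal/mol plus 8.1 kcal/mol makes 59.9 kcal/mol, against 59.7 kcal/mol computed: 0.2 kcal/mol apart, inside the margin. With the geometries unchanged, a better level, ωB97M-V/def2-TZVP, gives this step an electronic barrier of 59.8 kcal/mol.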